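In `CC[C:8]#[N+:3][CH2-:4]` an ethyl group sits on C8, C8 is triple-bonded to N3, and N3 carries a formal positive charge and the methylene end C4, which carries a formal negative charge. In `CO/[CH:9]=[CH:2]/C` the double bond joins C9, which bears a methoxy group, to C2, which bears a methyl group. The product is `CC[C:8]1=[N:3][CH2:4][C@@H:2](C)[C@@H:9]1OC`, where the ethyl group stays on C8, the methoxy group on C9 and the methyl group on C2. Its ring has five members. C8-C9 forms, C4-C2 forms, C8-N3 drops to a double bond, and C9-C2 drops to a single bond. As drawn, from left to right, this step is a 1,3-dipolar cycloaddition of a nitrile ylide to an alkene.

How high is the barrier of this step? In which kind of energy is that height quoted, and from which starting point is it counted? For the discussion that follows, unless something else is named, barriers are counted from the separated molecules and given in electronic energy, in the gas phase, at ωB97M-V/def2-TZVP//B3LYP-D3(BJ)/def2-SVP. The calculation finds a barrier of 11.1 kcal/mol above the separated molecules, in electronic energy at ωB97M-V/def2-TZVP//B3LYP-D3(BJ)/def2-SVP in the gas phase.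

The bare electronic energy is one of several kinds of energy that can be quoted for this saddle point. Next in line stands a barrier of 11.8 kcal/mol above the separated molecules, in electronic energy with zero-point energy at ωB97M-V/def2-TZVP//B3LYP-D3(BJ)/def2-SVP in the gas phase. Then comes a barrier of 11.5 kcal/mol above the separated molecules, in enthalpy at ωB97M-V/def2-TZVP//B3LYP-D3(BJ)/def2-SVP in the gas phase. The free energy of activation is the difference in Gibbs free energy between the transition state and the chosen starting point, at a stated temperature and standard state. The same saddle point carries a barrier of 23.6 kcal/mol above the separated molecules, in free energy (harmonic, 1 atm) at ωB97M-V/def2-TZVP//B3LYP-D3(BJ)/def2-SVP in the gas phase. The treatment of the low modes enters with a barrier of 24.5 kcal/mol above the separated molecules, in free energy (low modes after Grimme, 1 atm) at ωB97M-V/def2-TZVP//B3LYP-D3(BJ)/def2-SVP in the gas phase. The standard state is the remaining choice, and it brings a barrier of 22.6 kcal/mol above the separated molecules, in free energy (low modes after Grimme, 1 M) at ωB97M-V/def2-TZVP//B3LYP-D3(BJ)/def2-SVP in the gas phase.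

All of these numbers begin at the separated molecules. The two partners also form a complex, a minimum at the reactant end of the path, and it offers a second starting point. Counted from that complex, the step has a barrier of 15.5 kcal/mol above the complex of the two partners, in electronic energy at ωB97M-V/def2-TZVP//B3LYP-D3(BJ)/def2-SVP in the gas phase. Its free-energy counterpart is a barrier of 16.8 kcal/mol above the complex of the two partners, in free energy (low modes after Grimme, 1 atm) at ωB97M-V/def2-TZVP//B3LYP-D3(BJ)/def2-SVP in the gas phase. The distance between the two zeros can also be stated directly. Counted from the complex of the two partners the barrier in electronic energy at B3LYP-D3(BJ)/def2-SVP in the gas phase is 6.2 kcal/mol higher than counted from the separated molecules. One caution: in a basis of this size each partner borrows the other's basis functions once the two are close, which lowers the complex and the transition state by a few kcal/mol against the separated molecules (basis-set superposition).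

Where does the step lead? The step shows a -59.9 kcal/mol reaction energy between the minima at the two ends of the path, in electronic energy at B3LYP-D3(BJ)/def2-SVP in the gas phase. The path ends with a -69.0 kcal/mol reaction energy between the minima at the two ends of the path, in electronic energy at ωB97M-V/def2-TZVP//B3LYP-D3(BJ)/def2-SVP in the gas phase.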